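`C[NH:3][CH2:9][C@H:1](N)[CH:6]=O`

Question: what does replacing the hydrogen on N3 by a methyl group do to the barrier and to the transition state of this four-centre fragmentation?

Read the drawn structures. The methyl member is `C[NH:3][CH2:9][C@H:1](N)[CH:6]=O>>N[CH:1]=[CH2:9].C[NH:3][CH:6]=O`, and the hydrogen member is `N[C@H:1]([CH:6]=O)[CH2:9][NH2:3]>>N[CH:1]=[CH2:9].O=[CH:6][NH2:3]`. In each reactant, C1 carries an amino group, the aldehyde carbon C6 and the methylene carbon C9, and C9 carries N3. Between reactant and products N3-C6 forms, while C1-C6 breaks and C9-N3 breaks. The C1-C9 bond rises to a double bond. The reacting atoms N3, C9, C1 and C6 make a ring of four atoms at the saddle point. The varied group sits directly on N3, an atom that takes part in one forming bond and one breaking bond. The products are `C=CN` in both cases, beside `CNC=O` or `NC=O`.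

The forecaster pictured N3 as bound to two carbons at once in the transition state and expected it to take on positive charge there. It reasoned that a methyl group would push electron density toward N3, would sharpen its attack on C6 and would steady that charge. The forecaster thought that the methyl group would also stabilise the product amide, and it expected part of that gain to be felt in the barrier. Against this it expected a cost for placing the methyl group beside the four-membered ring. The forecaster judged that the electronic benefit should outweigh that cost.

On conventions: what follows is electronic energy at B3LYP-D3/TZVP in the gas phase wherever nothing else is named, with each barrier counted from the reactant as the data set optimised it on its own. The energies are the RGD1 data set's own, at B3LYP-D3/TZVP; the set assigned each saddle point to its reaction with a trained classifier and reports no path followed from any of them at a DFT level; bond orders and charges are ours, at B3LYP-D3(BJ)/def2-SVP on the data set's geometries. For the two barriers the calculation finds that the barrier in electronic energy at B3LYP-D3/TZVP in the gas phase (above the reactant as the data set optimised it on its own) of the methyl member and that of the hydrogen member lie 0.4 kcal/mol apart, which counts as about the same. On the two barriers side by side: the blind forecast that the methyl member would have the lower barrier does not hold: the barrier in electronic energy at B3LYP-D3/TZVP in the gas phase (above the reactant as the data set optimised it on its own) for the hydrogen member, 58.0 kcal/mol, and that for the methyl member, 57.6 kcal/mol, are about the same.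

Now the two transition states, for which bond orders are Wiberg bond orders in the IAO basis and charges are IAO charges, at B3LYP-D3(BJ)/def2-SVP on the data set's geometries. The group stands on N3. The bond to ask about next is N3-C6, set against C1-C6. According to the calculation, N3-C6 is further along than C1-C6 at the transition state of the methyl member, and at the transition state of the hydrogen member, C1-C6 is less advanced than N3-C6. On the position of the saddle point, the transition state is central in both members. The charge on the substituted atom comes next: the charge on N3 at the transition state of the methyl member, -0.32 e, is more positive than that at the transition state of the hydrogen member, -0.46 e. For the remaining quantities the calculation finds that the two members are about the same in the mean share of their change in bond order that the three forming and breaking bonds have made, the charge on C6, the charge on C1, the charge on C9 and the synchronicity, all at the transition state. For the energy of the step as a whole, the reaction energy in electronic energy at B3LYP-D3/TZVP in the gas phase (between the molecules of the two sides, each as the data set optimised it on its own) for the hydrogen member, -2.8 kcal/mol, and that for the methyl member, -3.8 kcal/mol, are about the same.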